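`Brc1ccc(-[c:5]2[n:4][n:3][cH:11][n:8][n:2]2)cc1.CO[C:10]#[CH:7]>>CO[C:10]1=[CH:7][C@H:11]2[N:3]=[N:4][C@:5]1(c1ccc(Br)cc1)[N:2]=[N:8]2`

`Br[c:5]1[n:4][n:3][cH:11][n:8][n:2]1.CO[C:10]#[CH:7]>>CO[C:10]1=[CH:7][C@@H:11]2[N:3]=[N:4][C@@:5]1(Br)[N:2]=[N:8]2`

Taken from left to right as drawn, each of the two reactions is a Diels-Alder reaction of an azine with an alkyne.

The single change between the two structures sits on C5: the 4-bromophenyl member carries a 4-bromophenyl group there, the bromo member a bromine atom. The left-hand side of each reaction is two separate molecules. One is the azine, a six-membered ring running C5, N4, N3, C11, N8, N2, with four nitrogens and two carbons; C5 and C11 stand opposite each other, and C11 carries a hydrogen. The other is the alkyne, with a methoxy group on C10 and a hydrogen on C7. The right-hand side is one bicyclic molecule. C5 and C11 are its bridgeheads, linked by three bridges of two atoms each: N4 and N3, N2 and N8, C10 and C7. Two bonds form, C5-C10 and C11-C7. No bond breaks as drawn. C5-N2, C5-N4, N8-C11 and N3-C11 each drop to a single bond. N2-N8 and N4-N3 each rise to a double bond. C10-C7, a triple bond on the left, is a double bond on the right. On the left the changed group stands on the ring atom C5; on the right it stands on the bridgehead C5, which is bonded to N2, N4 and C10. That puts it on an atom whose bonds change, in both members. In the bromo member the bromine is itself bonded to C5. In the 4-bromophenyl member a ring carbon of the group is bonded to C5, and the bromine stands further off, para to that carbon.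

A difference of 1.0 kcal/mol or less is too close to call; above that, the lower reaction energy is the more negative or less positive one; at neither level is a structure relaxed again: reactants and products stand as optimised at B3LYP-D3(BJ)/def2-SVP; the reaction energies compared are electronic ones, for the gas phase; one definition serves both members: right-hand side less left-hand side, taken between the separate, relaxed molecules of the two sides.

At B3LYP-D3(BJ)/def2-SVP, -43.3 kcal/mol is computed as the reaction energy of the 4-bromophenyl member, -46.9 kcal/mol as that of the bromo member, so that the bromo member lies 3.6 kcal/mol lower.

For the reaction energy at ωB97M-V/def2-TZVP the calculation returns -45.7 kcal/mol for the 4-bromophenyl member and -48.1 kcal/mol for the bromo member: a difference of 2.4 kcal/mol, and the bromo member lies lower.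

On paper, the bromo member's reaction forwards and the 4-bromophenyl member's backwards add up to an exchange, whose energy is the bromo member's reaction energy less the 4-bromophenyl member's.

On going from B3LYP-D3(BJ)/def2-SVP to ωB97M-V/def2-TZVP the reaction energy of the 4-bromophenyl member shifts by -2.4 kcal/mol, the one of the bromo member by -1.2 kcal/mol; the difference reads -3.6 kcal/mol at B3LYP-D3(BJ)/def2-SVP and -2.4 kcal/mol at ωB97M-V/def2-TZVP and so changes by 1.2 kcal/mol.

From 84 reactions of this class 100 pairs were formed and counted: the median shift of a reaction energy is 1.0 kcal/mol in size, the median change of a difference 0.9 kcal/mol; eight in ten differences change by 1.2 kcal/mol or less; 82 pairs can be ranked at B3LYP-D3(BJ)/def2-SVP, and at ωB97M-V/def2-TZVP the ranking is unchanged in 71, reversed in none and lost, as too close, in 11; the pairs counted for the class include this pair.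

If a pair is a new one of this class, the difference at B3LYP-D3(BJ)/def2-SVP serves as the estimate at ωB97M-V/def2-TZVP, to within 1.2 kcal/mol eight times out of ten; of the 82 ranked pairs the ranking survives in 71; single reaction energies are shifted more, but less than twice as much: 1.0 kcal/mol against 0.9 kcal/mol in the median; agreement between the two settings is counted; the accuracy of either level is a separate matter.

This pair's own difference changes by 1.2 kcal/mol between the two settings, within the rule's 1.2 kcal/mol; the bromo member stays the lower member, at B3LYP-D3(BJ)/def2-SVP and at ωB97M-V/def2-TZVP.

How often such an estimate holds was counted on some computed cases of the class; for further cases it may hold less often.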